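Look at the two molecules with me before any energy comes in. The first is `C=CC[N+:9](=[CH2:1])[O-:2]`. Its nitrogen N9 carries a formal positive charge, an allyl group, a double bond to the methylene carbon C1 and a single bond to O2, which carries the formal negative charge. The second is `C[Se][CH:8]=[CH2:7]`. Here a methylselanyl group sits on C8, and C8 is doubly bonded to the unsubstituted methylene carbon C7.

What has to happen to reach `C=CC[N:9]1[CH2:1][C@H:8]([Se]C)[CH2:7][O:2]1`? Read it off the drawing. C1-C8 forms and O2-C7 forms. C1-N9 drops to a single bond, and C8-C7 drops to a single bond as well. The product holds a ring built from N9, C1, C8, C7 and O2, with the selenium group on C8, next to C1 and away from the oxygen. The allyl group on N9 keeps its own double bond and takes no part.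

What does the saddle point look like? In the optimised structure the reacting atoms form a ring of five atoms, and the arrangement is exo. The saddle point and the minima on both sides were optimised at B3LYP-D3(BJ)/def2-SVP in the gas phase; each further level is a single point on those geometries.

Now you need a convention for the energies: unless something else is named, an energy here is an electronic energy at B3LYP-D3(BJ)/def2-SVP in the gas phase, and a barrier is counted from the separated molecules. How high is the climb at the geometry's own level? The computed answer is a barrier of 10.2 kcal/mol in electronic energy above the separated molecules at B3LYP-D3(BJ)/def2-SVP in the gas phase. And what lies on the product side? There you find a reaction energy in electronic energy between the separate, relaxed molecules of the two sides at B3LYP-D3(BJ)/def2-SVP in the gas phase that comes to -29.2 kcal/mol.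

The open question for today: what number does a paper quote for this same step when it names another level? Take the levels one by one.

Start with the one that also carries the same kind of correction in its name. The single points yield a barrier of 12.9 kcal/mol in electronic energy above the separated molecules at PBE0-D3(BJ)/def2-TZVP//B3LYP-D3(BJ)/def2-SVP in the gas phase. As for the shift, set against B3LYP-D3(BJ)/def2-SVP, PBE0-D3(BJ)/def2-TZVP//B3LYP-D3(BJ)/def2-SVP raises the barrier, counted from the separated molecules, by 2.7 kcal/mol, both in electronic energy in the gas phase. The product side comes with a reaction energy in electronic energy between the separate, relaxed molecules of the two sides at PBE0-D3(BJ)/def2-TZVP//B3LYP-D3(BJ)/def2-SVP in the gas phase that comes to -31.6 kcal/mol.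

Next in line, you get a barrier of 16.0 kcal/mol in electronic energy above the separated molecules at M06-2X/def2-TZVP//B3LYP-D3(BJ)/def2-SVP in the gas phase. How does that stand against the starting value? Set against B3LYP-D3(BJ)/def2-SVP, M06-2X/def2-TZVP//B3LYP-D3(BJ)/def2-SVP raises the barrier, counted from the separated molecules, by 5.8 kcal/mol, both in electronic energy in the gas phase. For the whole step this level has a reaction energy in electronic energy between the separate, relaxed molecules of the two sides at M06-2X/def2-TZVP//B3LYP-D3(BJ)/def2-SVP in the gas phase that comes to -31.3 kcal/mol.

Two range-separated names remain. For one of them the result is a barrier of 17.1 kcal/mol in electronic energy above the separated molecules at ωB97X-D/def2-TZVP//B3LYP-D3(BJ)/def2-SVP in the gas phase. In terms of the shift, set against B3LYP-D3(BJ)/def2-SVP, ωB97X-D/def2-TZVP//B3LYP-D3(BJ)/def2-SVP raises the barrier, counted from the separated molecules, by 6.9 kcal/mol, both in electronic energy in the gas phase. Its companion number is a reaction energy in electronic energy between the separate, relaxed molecules of the two sides at ωB97X-D/def2-TZVP//B3LYP-D3(BJ)/def2-SVP in the gas phase that comes to -29.3 kcal/mol.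

The other one delivers a barrier of 15.2 kcal/mol in electronic energy above the separated molecules at ωB97M-V/def2-TZVP//B3LYP-D3(BJ)/def2-SVP in the gas phase. For the step as a whole it has a reaction energy in electronic energy between the separate, relaxed molecules of the two sides at ωB97M-V/def2-TZVP//B3LYP-D3(BJ)/def2-SVP in the gas phase that comes to -32.7 kcal/mol. And the shift? Set against B3LYP-D3(BJ)/def2-SVP, ωB97M-V/def2-TZVP//B3LYP-D3(BJ)/def2-SVP raises the barrier, counted from the separated molecules, by 5.0 kcal/mol, both in electronic energy in the gas phase.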